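`CS[C:6](=[S:1])[O:9][c:4]1ccccc1-c1ccc(Br)cc1>>CS[C:6]([S:1][c:4]1ccccc1-c1ccc(Br)cc1)=[O:9]`

`COc1cccc[c:4]1[O:9][C:6](SC)=[S:1]>>COc1cccc[c:4]1[S:1][C:6](SC)=[O:9]`

One class holds both reactions shown: taken from left to right as drawn, either one is a 1,3 shift of an aryl group from oxygen to sulfur in O-aryl thiono compounds.

The 4-bromophenyl member and the methoxy member share one reacting unit. On the left-hand side of each stands the thiono compound with the aryl ring on oxygen: ring carbon C4 carries O9, and O9 is joined to C6, which bears the doubly bonded S1 and a methylsulfanyl group. On the right-hand side stands the isomer with the aryl ring on sulfur: C4 carries S1, and S1 is joined to C6, which bears the doubly bonded O9. The right-hand side has the new bond C4-S1, and C4-O9 is lost. C6-S1 drops to a single bond, and O9-C6 rises to a double bond. The one group that differs between the two members is a substituent on the aryl ring. In the 4-bromophenyl member it is a second benzene ring, with bromine at the position opposite its point of attachment; in the methoxy member it is a methoxy group, bound through its oxygen. In both members and on both sides, this substituent stands on the ring carbon next to C4, ortho to O9 on the left-hand side and ortho to S1 on the right-hand side.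

A reaction energy is, for both members, the difference between the reactant and the product, each at its lowest located minimum, left-hand side subtracted from right-hand side; the level B3LYP-D3(BJ)/def2-SVP and electronic energy are common to the four reaction energies; lower means more negative or less positive, and a lower member is named only where the two differ by more than 1.0 kcal/mol; the structures of reactants and products were optimised once, in the gas phase, and both media use them. The 4-bromophenyl member's reaction energy in the gas phase amounts to -12.8 kcal/mol, the methoxy member's to -14.3 kcal/mol: a difference of 1.5 kcal/mol, and the methoxy member lies lower. For the reaction energy in a conductor-like polarizable continuum model of toluene the calculation returns -12.3 kcal/mol for the 4-bromophenyl member and -14.2 kcal/mol for the methoxy member; the difference comes to 1.9 kcal/mol, and the lower value belongs to the methoxy member. The methoxy member's reaction energy less the 4-bromophenyl member's equals the energy of an exchange on paper, in which the methoxy member's reaction runs forwards and the 4-bromophenyl member's backwards. From the gas phase to the conductor-like model of toluene, +0.5 kcal/mol is the shift of the 4-bromophenyl member's reaction energy and +0.1 kcal/mol that of the methoxy member's: the difference goes from -1.5 kcal/mol to -1.9 kcal/mol, a change of 0.4 kcal/mol. For 160 counted pairs from 145 reactions of the class, the median sizes are 0.3 kcal/mol for the shift of a reaction energy and 0.1 kcal/mol for the change of a difference; in eight pairs out of ten the change stays at 0.3 kcal/mol or less; a lower member is named in the gas phase in 60 pairs; in the conductor-like model of toluene that member stays lower in 53, gives way in none, and the call is too close in 7; this pair was itself counted for the class. If a pair is a new one of this class, the difference in the conductor-like model of toluene can be put equal to the one in the gas phase, a rule that is off by 0.3 kcal/mol or less eight times out of ten; the lower member stays the lower in 53 of 60 pairs that can be ranked; a difference changes by 0.1 kcal/mol in the median, a reaction energy on its own shifts by 0.3 kcal/mol: at least twice as much; the 0.3 kcal/mol reflects how the differences scatter, not how accurate the continuum model is. Carried over unchanged, this pair's difference would be off by 0.4 kcal/mol, outside the 0.3 kcal/mol allowed; and the methoxy member keeps the lower reaction energy from the gas phase to the conductor-like model of toluene.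

How often such an estimate holds was counted on some computed cases of the class; for further cases it may hold less often.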